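How high is the barrier, and what does the transition state look like, in the step `c1cncc(-c2ccc([C:4]3=[CH:10][C:2](=[O:9])[C:7](=[O:6])[O:8]3)cc2)c1>>c1cncc(-c2ccc([C:4]([CH:10]=[C:2]=[O:9])=[O:8])cc2)c1.[C-:7]#[O+:6]`?

The forecaster could see the structures, the bonds that change, the level and the medium. It could see no number of the calculation. The step drawn here, read from left to right, is a loss of carbon monoxide from a furan-2,3-dione to an alpha-oxoketene.

The structures can be read first. The ring of the reactant has five atoms: O8, C7, C2, C10 and C4. C7 carries the carbonyl oxygen O6, and C2 carries the carbonyl oxygen O9. C4 carries the aryl ring with the pyridyl substituent, and a double bond joins C4 to C10. On the right of the arrow stand two species. In `[O:9]=[C:2]=[CH:10][C:4](=[O:8])c1ccc(-c2cccnc2)cc1`, C2 and O9 form the ketene end with C10, and C4 with O8 forms a ketone beside the aryl ring. The other product, `[C-:7]#[O+:6]`, is C7 with O6. Two bonds break as drawn, O8-C7 and C7-C2, and both of them end on C7. In the part that stays behind, O8-C4 rises to a double bond, C10-C4 drops to a single bond, and C2-C10 rises to a double bond.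

The forecaster reasoned that C7-C2 would be weak because it joins two carbonyl carbons. It expected this bond to stretch further because C2 would relax into a conjugated ketene, forming a double bond to C10. It expected the ester-type bond O8-C7 to stretch less. The forecaster assumed that the departing fragment would gain its strong triple bond only towards the end of the path, and it guessed a value for the barrier from that. The forecaster guessed a length for each breaking bond at the transition state. It also expected a central transition state.

The answer starts with the carbon-oxygen bond in the ring. The optimised structures have O8-C7 measuring 1.39 Å at the reactant end of the path, then O8-C7 measuring 2.07 Å at the transition state. The forecast of 1.78 Å for O8-C7 came out 0.29 Å too short.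

The carbon-carbon bond in the ring comes next. Here the calculation has C7-C2 measuring 1.56 Å at the reactant end of the path, then C7-C2 measuring 2.08 Å at the transition state. The forecast of 2.05 Å for C7-C2 came out 0.03 Å too short, which counts as a hit.

Lengths alone leave open how the electrons are shared out at the saddle point, so bond orders and charges are the next thing to read. Charges are IAO charges and bond orders are Wiberg bond orders in the IAO basis. The two breaking bonds show an O8-C7 bond order of 0.25 at the transition state and a C7-C2 bond order of 0.35. In the part that stays, the computed structure has an O8-C4 bond order of 1.55, a C10-C4 bond order of 1.20 and a C2-C10 bond order of 1.45. The departing carbon carries a C7-O6 bond order of 2.39, and the ketene end carries an O9-C2 bond order of 1.95.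

Charges on the three atoms of the breaking bonds come next. The path opens with O8 with a charge of -0.32 e at the reactant end of the path, C7 with a charge of 0.47 e and C2 with a charge of 0.29 e. Beside these stand O8 with a charge of -0.42 e at the transition state, C7 with a charge of 0.27 e and C2 with a charge of 0.43 e.

What about the sequence of the two breaking bonds? Along the path O8-C7 changes before C7-C2. At the transition state, C7-C2 is less advanced than O8-C7. The path runs in one stage.

How far along the path does the saddle point stand? O8-C7 has covered 76% of the way to its product bond order at the transition state. C7-C2 has covered 60% of the way to its product bond order. On average the two breaking bonds stand at 68% of their change in bond order, and the two bonds show a synchronicity of 0.88 at the transition state. The blind forecast that the transition state would be central does not hold: this is a late transition state.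

The energy of the step remains. Energies are given in electronic energy with zero-point energy at B3LYP-D3(BJ)/def2-SVP in the gas phase, unless something else is named, and a barrier is counted from the minimum at the reactant end of the path. The step as a whole carries a reaction energy in electronic energy with zero-point energy between the minima at the two ends of the path at B3LYP-D3(BJ)/def2-SVP in the gas phase that comes to 15.4 kcal/mol. For the climb to the saddle point, the calculation yields a barrier of 25.7 kcal/mol in electronic energy with zero-point energy above the minimum at the reactant end of the path at B3LYP-D3(BJ)/def2-SVP in the gas phase. The blind forecast of 32.0 kcal/mol for the barrier in electronic energy with zero-point energy above the minimum at the reactant end of the path at B3LYP-D3(BJ)/def2-SVP in the gas phase came out 6.3 kcal/mol too high.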